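Note to self on this step. Bonds to keep track of in `FC(F)(F)CCC(=O)N1C[C@@H](CC1)c1cc(c[n:4]c1)Cl.c1c(ccc(c1)F)[CH2:5][Br:1]>>FC(F)(CCC(=O)N1CC[C@H](C1)c1c[n+:4](cc(c1)Cl)[CH2:5]c1ccc(cc1)F)F.[Br-:1]`: N4-C5 forms and C5-Br1 breaks. The step is a halide displacement at carbon by the ring nitrogen of a pyridine-type ring. N4 is the ring nitrogen of the substrate, in the ring that carries the chlorine, and C5 is the methylene carbon of the fluorobenzyl bromide, joined to the fluorinated ring and to Br1. In the product N4 bears a formal positive charge and Br1 is a bromide anion, while the trifluoromethyl group and the carbonyl group of the substrate stay as drawn.

Open questions for later me: how high is the saddle point between these two sides? And what exactly do I mean when I write "the barrier": which kind of energy, counted from which zero?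

For these notes, counting starts at the separate molecules, in gas-phase electronic energy, unless said otherwise. A neural network potential named OrbMol v2 yielded both energies and geometries. The saddle point carries a 24.7 kcal/mol barrier in electronic energy above the separated molecules. The barrier is that of one initial conformer.

The next kind of energy to look at is free energy. Treating low modes after Grimme gives each vibration an entropy between that of a harmonic oscillator and that of a free rotor, the softer the vibration the closer to the rotor, while zero-point energy and enthalpy stay harmonic. The same saddle point now comes out with a 40.4 kcal/mol barrier in free energy (298 K, 1 atm, low modes after Grimme) above the isolated molecules. Free energy instead of electronic energy lifts the barrier measured from the isolated molecules by 15.7 kcal/mol.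

Now the zero. Is the count taken from the two molecules apart, or from the minimum they form as a pair? With the pair as zero, the saddle point carries a 35.5 kcal/mol barrier in electronic energy above the complex of both partners. Counting from the partners' complex instead of the separate molecules adds 10.8 kcal/mol to the electronic barrier. Back in free energy, the saddle point carries a 36.5 kcal/mol barrier in free energy above the two partners' complex. The potential imitates ωB97M-V with def2-TZVPD.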